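In `O=C1CC[N+:5](=[CH2:6])[N-:2]1.CC(C)O[CH:8]=[CH2:1]>>CC(C)O[C@H:8]1[CH2:6][N:5]2CCC(=O)[N:2]2[CH2:1]1`, the left-hand molecule is built on a five-membered ring. Its N5 carries a formal positive charge and a double bond to the methylene carbon C6, and its N2 carries a formal negative charge and stands next to the carbonyl carbon of the ring. N5 and N2 are bonded to each other. In the other molecule, the isopropoxy group sits on C8 through its oxygen, and C1 is the methylene end of the alkene. The product is bicyclic: a new five-membered ring shares the nitrogen-nitrogen bond with the old one, and the isopropoxy group stays on C8. C6-C8 forms and N2-C1 forms; C6-N5 drops to a single bond and C8-C1 drops to a single bond. The step drawn here, read from left to right, is a 1,3-dipolar cycloaddition of an azomethine imine to an alkene.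

The saddle point of this step, exo with isopropoxy as the reference group, and the minima on both sides were optimised at B3LYP-D3(BJ)/def2-SVP in gas phase. Every further level named here is a single point on those optimised structures. How high is the barrier, how much energy does the step release, and how far do these numbers differ from level to level? Unless something else is named, an energy here is an electronic energy at B3LYP-D3(BJ)/def2-SVP in the gas phase and a barrier is counted from the separated molecules. The calculation finds a barrier of 11.0 kcal/mol in electronic energy above the separated molecules at B3LYP-D3(BJ)/def2-SVP in the gas phase. For the whole step, the computed figure is a reaction energy of -37.8 kcal/mol in electronic energy between the separate, relaxed molecules of the two sides at B3LYP-D3(BJ)/def2-SVP in the gas phase.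

What remains once the dispersion term is left out? That level has a barrier of 19.9 kcal/mol in electronic energy above the separated molecules at B3LYP/def2-SVP//B3LYP-D3(BJ)/def2-SVP in the gas phase. For the whole step it has a reaction energy of -31.7 kcal/mol in electronic energy between the separate, relaxed molecules of the two sides at B3LYP/def2-SVP//B3LYP-D3(BJ)/def2-SVP in the gas phase. At B3LYP-D3(BJ)/def2-SVP, in electronic energy, the D3(BJ) dispersion term lowers the barrier, counted from the separated molecules, by 8.9 kcal/mol.

Next, the dispersion term stays in and the basis set changes. This step then comes with a barrier of 10.4 kcal/mol in electronic energy above the separated molecules at B3LYP-D3(BJ)/6-31G(d)//B3LYP-D3(BJ)/def2-SVP in the gas phase. The energy of the whole step is a reaction energy of -37.3 kcal/mol in electronic energy between the separate, relaxed molecules of the two sides at B3LYP-D3(BJ)/6-31G(d)//B3LYP-D3(BJ)/def2-SVP in the gas phase. Going from B3LYP-D3(BJ)/def2-SVP to B3LYP-D3(BJ)/6-31G(d)//B3LYP-D3(BJ)/def2-SVP, in electronic energy in the gas phase, moves the barrier, counted from the separated molecules, by 0.6 kcal/mol: the two values count as about the same.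

The next level changes functional and basis set at once. Its single points yield a barrier of 16.6 kcal/mol in electronic energy above the separated molecules at M06-2X/def2-TZVP//B3LYP-D3(BJ)/def2-SVP in the gas phase. The whole step stands at a reaction energy of -37.1 kcal/mol in electronic energy between the separate, relaxed molecules of the two sides at M06-2X/def2-TZVP//B3LYP-D3(BJ)/def2-SVP in the gas phase. Going from B3LYP-D3(BJ)/def2-SVP to M06-2X/def2-TZVP//B3LYP-D3(BJ)/def2-SVP, in electronic energy in the gas phase, raises the barrier, counted from the separated molecules, by 5.6 kcal/mol.

The last level shares its basis set with the level of the geometry and has another functional. Here the calculation arrives at a barrier of 12.5 kcal/mol in electronic energy above the separated molecules at ωB97X-D/def2-SVP//B3LYP-D3(BJ)/def2-SVP in the gas phase. The whole step comes to a reaction energy of -46.7 kcal/mol in electronic energy between the separate, relaxed molecules of the two sides at ωB97X-D/def2-SVP//B3LYP-D3(BJ)/def2-SVP in the gas phase. Going from B3LYP-D3(BJ)/def2-SVP to ωB97X-D/def2-SVP//B3LYP-D3(BJ)/def2-SVP, in electronic energy in the gas phase, raises the barrier, counted from the separated molecules, by 1.5 kcal/mol.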